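Question: how high is the barrier of the cycloaddition between `C#[N+][CH2-]` and `COC(=O)C1=CC(=O)C=CC1=O`, and what does that number depend on?

Read the structures as drawn. In `[CH:5]#[N+:6][CH2-:9]` the nitrogen N6 carries a formal positive charge and sits between C5, which bears one hydrogen, and the methylene end C9, which bears the formal negative charge. In `COC(=O)C1=CC(=O)[CH:8]=[CH:2]C1=O` the reacting carbons C8 and C2 are joined by a double bond, and each has a ring carbonyl group as its other ring neighbour. The ester group stands on the other double bond of that ring, next to the carbonyl group that adjoins C2. The bonds C5-C8 and C9-C2 form, C5-N6 drops from a triple to a double bond, and C8-C2 drops to a single bond. The product `COC(=O)C1=CC(=O)[C@@H]2C=NC[C@@H]2C1=O` holds a new ring of five atoms fused to the old ring of six.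

The forecaster reasoned that the ylide is a high-lying, electron-rich partner and that the double bond between two carbonyl groups is a good acceptor. It reasoned that the ester group would make the ring a still better acceptor. A stabilising frontier interaction was expected from the start of the approach, so the barrier should be small yet positive. The forecaster thought that a rigid, flat ring would need little reshaping. For the reaction energy, the forecaster argued that the ylide is itself a high-energy species and that two sigma bonds would replace pi bonds, so a strong release of energy was expected.

Now the convention: what follows is electronic energy at ωB97M-V/def2-TZVP on geometries from B3LYP-D3(BJ)/def2-SVP in the gas phase wherever nothing else is named, with each barrier counted from the separated molecules. For the saddle point the calculation finds a barrier of -4.7 kcal/mol in electronic energy above the separated molecules at ωB97M-V/def2-TZVP//B3LYP-D3(BJ)/def2-SVP in the gas phase. The blind forecast of 5.0 kcal/mol for the barrier in electronic energy above the separated molecules at ωB97M-V/def2-TZVP//B3LYP-D3(BJ)/def2-SVP in the gas phase came out 9.7 kcal/mol too high. Across the whole step the result is a reaction energy in electronic energy between the separate, relaxed molecules of the two sides at ωB97M-V/def2-TZVP//B3LYP-D3(BJ)/def2-SVP in the gas phase that comes to -73.4 kcal/mol. On that quantity, the blind forecast of -52.0 kcal/mol for the reaction energy in electronic energy between the separate, relaxed molecules of the two sides at ωB97M-V/def2-TZVP//B3LYP-D3(BJ)/def2-SVP in the gas phase came out 21.4 kcal/mol too high.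

The starting point of the count comes next. The two partners form a complex on the way to the saddle point, and from there the climb is a barrier of 3.6 kcal/mol in electronic energy above the complex of the two partners at ωB97M-V/def2-TZVP//B3LYP-D3(BJ)/def2-SVP in the gas phase. At the geometry's own level, counted from the complex of the two partners the barrier in electronic energy at B3LYP-D3(BJ)/def2-SVP in the gas phase is 11.4 kcal/mol higher than counted from the separated molecules. The depth of the complex is no sharp number here: in a double-zeta basis close partners borrow each other's basis functions, and that lowers both the complex and the transition state by a few kcal/mol against the separated molecules.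

Then the level of theory: keeping the structures of the saddle point and of the minima on both sides as B3LYP-D3(BJ)/def2-SVP gave them, the barrier in electronic energy above the separated molecules in the gas phase is -7.8 kcal/mol at B3LYP-D3(BJ)/def2-SVP, 0.2 kcal/mol at B3LYP/6-31G(d), -7.7 kcal/mol at PBE0-D3(BJ)/def2-TZVP, -5.3 kcal/mol at ωB97X-D/6-311+G(d,p) and -4.7 kcal/mol at ωB97M-V/def2-TZVP. As a shift, set against B3LYP-D3(BJ)/def2-SVP, B3LYP/6-31G(d)//B3LYP-D3(BJ)/def2-SVP raises the barrier, counted from the separated molecules, by 8.0 kcal/mol, both in electronic energy in the gas phase. For the next one, set against B3LYP-D3(BJ)/def2-SVP, PBE0-D3(BJ)/def2-TZVP//B3LYP-D3(BJ)/def2-SVP moves the barrier, counted from the separated molecules, by 0.1 kcal/mol, which counts as about the same, both in electronic energy in the gas phase. Likewise, set against B3LYP-D3(BJ)/def2-SVP, ωB97X-D/6-311+G(d,p)//B3LYP-D3(BJ)/def2-SVP raises the barrier, counted from the separated molecules, by 2.6 kcal/mol, both in electronic energy in the gas phase.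

The medium is varied at the end. For the polar solvent, going from the gas phase to a conductor-like polarizable continuum model of acetonitrile at B3LYP-D3(BJ)/def2-SVP, in electronic energy, lowers the barrier, counted from the separated molecules, by 1.2 kcal/mol, while going from the gas phase to the SMD (solvation model based on density) continuum model of acetonitrile at B3LYP-D3(BJ)/def2-SVP, in electronic energy, moves the barrier, counted from the separated molecules, by 0.6 kcal/mol, which counts as about the same. For toluene, going from the gas phase to a conductor-like polarizable continuum model of toluene at B3LYP-D3(BJ)/def2-SVP, in electronic energy, moves the barrier, counted from the separated molecules, by 0.5 kcal/mol, which counts as about the same, and going from the gas phase to the SMD (solvation model based on density) continuum model of toluene at B3LYP-D3(BJ)/def2-SVP, in electronic energy, moves the barrier, counted from the separated molecules, by 0.1 kcal/mol, which counts as about the same.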